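`C[N+:5](C)(C)[N-:2][C:3](=[O:1])[c:8]1c(F)c(F)c(F)c(F)c1F`

Bonds to make and break here are C8-N2, C8-C3 and N2-N5, all read off `C[N+:5](C)(C)[N-:2][C:3](=[O:1])[c:8]1c(F)c(F)c(F)c(F)c1F>>C[N:5](C)C.Fc1c(F)c(F)[c:8]([N:2]=[C:3]=[O:1])c(F)c1F`. The step drawn here, read from left to right, is a Curtius-type rearrangement of an N-acyl aminimide, the carbon group passing from the acyl carbon to nitrogen as the tertiary amine leaves.

Left side, one molecule. N5 carries three methyl groups and a formal plus charge, and its fourth bond goes to N2. N2 carries the formal minus charge and has two neighbours, N5 and C3. C3 is the acyl carbon, with a double bond to O1 and single bonds to N2 and C8. C8 belongs to a six-membered aromatic carbon ring; the other five ring carbons bear one fluorine each, and C8 bears the acyl group in place of a fluorine. The two formal charges sit on adjacent atoms and cancel, leaving the molecule neutral overall.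

Right side, two molecules. One is trimethylamine, with N5 as a neutral nitrogen bonded to three methyl groups. The other is pentafluorophenyl isocyanate, with N2 attached to the ring at C8.

New on the product side is C8-N2. On the left, C8 and N2 are both neighbours of C3 and share no bond with each other, so the new bond links two atoms that start out one carbon apart. Gone are C8-C3, which took the ring off the acyl carbon, and N2-N5, which held the two nitrogens together. N2-C3 rises to a double bond. In the isocyanate, C3 has two neighbours, N2 and O1, with a double bond to each, and N2 has two neighbours, C8 and C3, and no formal charge.

A reaction energy is the difference between the separate, relaxed molecules of the two sides; the energies are electronic, in the gas phase; both levels are run on one set of geometries, from B3LYP-D3(BJ)/def2-SVP. For this step the calculation gives a reaction energy of -24.8 kcal/mol at B3LYP/def2-SVP and of -17.2 kcal/mol at B3LYP-D3(BJ)/def2-SVP: the reaction energy shifts by +7.6 kcal/mol. For this class (33 counted steps), the median shift is +7.6 kcal/mol and eight of ten fall between +7.3 kcal/mol and +8.0 kcal/mol; this step is among those counted and lies inside that span. For a further step in this class, its reaction energy at B3LYP/def2-SVP plus 7.6 kcal/mol stands for the one at B3LYP-D3(BJ)/def2-SVP, allowing 0.4 kcal/mol (how far that span reaches from its median); that margin is on the change of level alone. Worked on this step, -24.8 kcal/mol plus 7.6 kcal/mol makes -17.2 kcal/mol: the value at B3LYP-D3(BJ)/def2-SVP, to the tenth; if the 7.6 kcal/mol is left out, the gap comes to 7.6 kcal/mol.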